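The forecaster could see the structures and the list of bonds that change, and it could see no number from any calculation. The reaction as drawn is `Clc1ccc(-[c:7]2[cH:11][cH:1][c:2]([O:8][CH2:10][CH:6]=[CH2:13])[cH:12][cH:3]2)cc1>>Clc1ccc([C:7]2=[CH:11][C@H:1]([CH2:13][CH:6]=[CH2:10])[C:2](=[O:8])[CH:12]=[CH:3]2)cc1`. The step drawn here, read from left to right, is a Claisen-type [3,3]-sigmatropic rearrangement of an allyl vinyl or allyl aryl ether, sulfide or amine.

What can be read off the drawing? The central ring carries the ether oxygen O8 on C2 and a chlorophenyl group on C7. From O8 the allyl chain runs through C10 and C6 to its end carbon C13. C1 stands next to C2 in the ring and bears a hydrogen. In the drawn product O8-C10 is lost and C1-C13 is a new bond, so the chain now hangs from the ring by its other end. C2-O8 rises to a double bond. C10-C6 rises to a double bond, and C6-C13 drops to a single bond. In the ring, C1-C2 and C1-C11 drop to single bonds, while C11-C7 and C3-C12 rise to double bonds. The central ring is aromatic on the left of the arrow and a dienone on the right.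

How high should the climb be? The forecaster reasoned that the main cost would be giving up the aromatic ring for the dienone. It thought the chlorophenyl group on C7 was remote from C1 and should change the barrier only slightly. It guessed a single figure for the barrier from that reasoning.

Which end of the path should the saddle point resemble? The forecaster reasoned that the reactant was stable and that the dienone lay uphill of it. It concluded that the saddle point should resemble the product and be late.

How long should the two bonds be there? The forecaster expected C1-C13 and O8-C10 both to be stretched well away from their equilibrium values. It guessed one distance for each of them.

Now the climb itself. What follows is electronic energy at ωB97M-V/def2-TZVP on geometries from B3LYP-D3(BJ)/def2-SVP in the gas phase wherever nothing else is named, with each barrier counted from the reactant at its lowest located minimum. On the geometries optimised at B3LYP-D3(BJ)/def2-SVP, the saddle point's and those of the minima on both sides, the barrier in electronic energy above the reactant at its lowest located minimum in the gas phase comes to 34.6 kcal/mol at B3LYP-D3(BJ)/def2-SVP, 32.6 kcal/mol at B3LYP-D3(BJ)/6-31G(d), 32.4 kcal/mol at B3LYP-D3(BJ)/def2-TZVP, 39.1 kcal/mol at ωB97X-D/6-311+G(d,p) and 40.6 kcal/mol at ωB97M-V/def2-TZVP. The blind forecast of 32.0 kcal/mol for the barrier in electronic energy above the reactant at its lowest located minimum at ωB97M-V/def2-TZVP//B3LYP-D3(BJ)/def2-SVP in the gas phase was 8.6 kcal/mol too low. Between the two sides of the arrow stands a 9.7 kcal/mol reaction energy in electronic energy between the separate, relaxed molecules of the two sides at ωB97M-V/def2-TZVP//B3LYP-D3(BJ)/def2-SVP in the gas phase.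

How much does a continuum medium move the climb? Going from the gas phase to a conductor-like polarizable continuum model of toluene at B3LYP-D3(BJ)/def2-SVP, in electronic energy, moves the barrier, counted from the reactant at its lowest located minimum, by 1.0 kcal/mol, which counts as about the same. Going from the gas phase to a conductor-like polarizable continuum model of acetonitrile at B3LYP-D3(BJ)/def2-SVP, in electronic energy, lowers the barrier, counted from the reactant at its lowest located minimum, by 1.8 kcal/mol.

Next come the two distances at the heart of the step. The new carbon-carbon bond comes to C1-C13 at 1.57 Å at the product end of the path, and the calculation has C1-C13 at 2.21 Å at the transition state. The forecast of 2.10 Å for C1-C13 was 0.11 Å too short, which counts as a hit. The breaking carbon-oxygen bond starts out with O8-C10 at 1.42 Å at the reactant end of the path and reaches O8-C10 at 2.15 Å at the transition state. The forecast of 2.00 Å for O8-C10 was 0.15 Å too short, which counts as a hit.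

What shape do these atoms take at the saddle point? Six of the labelled atoms, O8, C2, C1, C13, C6 and C10, form a ring with a chair shape, and a bond that changes lies outside that ring. The structure has a single imaginary frequency of 366i cm-1. In that mode, C1-C13 makes up 51% of the stretching of the two forming and breaking bonds in the imaginary mode, and O8-C10 makes up 49% of the stretching of the two forming and breaking bonds in the imaginary mode.

How far has each bond travelled? The charges are IAO charges and the bond orders are of Wiberg's kind, in the IAO basis, at B3LYP-D3(BJ)/def2-SVP. The two bonds that form and break show a C1-C13 bond order of 0.36 at the transition state and an O8-C10 bond order of 0.28. Around C2 stand a C2-O8 bond order of 1.46 and a C1-C2 bond order of 1.16. The allyl chain shows a C10-C6 bond order of 1.52 and a C6-C13 bond order of 1.42. The remaining ring bonds show a C1-C11 bond order of 1.28, a C11-C7 bond order of 1.51 and a C3-C12 bond order of 1.62. O8 carries -0.33 e on O8 at the reactant end of the path and -0.45 e on O8 at the transition state. C10 carries -0.04 e on C10 at the reactant end of the path and -0.15 e on C10 at the transition state.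

And the sequence of events? Along the path the bonds change in one stage, and along the path O8-C10 changes before C1-C13. Between the forming and the breaking bond the calculation puts a synchronicity of 0.71 at the transition state. C1-C13 has covered 39% of the way to its product bond order at the transition state, and O8-C10 has covered 71% of the way to its product bond order. The two forming and breaking bonds have made 55% of their change in bond order on average. The blind forecast that the transition state would be late does not hold: this is a central transition state.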